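At the reactant end of the path no bond has started to change, and the two molecules stand as drawn: `C/[N+:8]([CH2-:3])=[CH:6]\C#N.CS[C:1]#[C:2]C>>CS[C:1]1=[C:2](C)[CH2:3][N:8](C)[C@@H:6]1C#N`. The step drawn here, read from left to right, is a 1,3-dipolar cycloaddition of an azomethine ylide to an alkyne.

The reacting part of the ylide `[CH2-:3]/[N+:8](C)=[CH:6]/C#N` is the three-atom chain C3, N8, C6. C3 is a methylene end, bearing two hydrogens and the formal negative charge. N8, in the middle of the chain, bears the formal positive charge and a methyl group; as drawn, it is joined to C3 by a single bond and to C6 by a double bond. C6 bears one hydrogen and a cyano group, so the two ends of the chain differ in what they carry. The alkyne `C[C:2]#[C:1]SC` brings the triple bond C1-C2, and its two carbons differ as well: C1 carries a methylthio group, attached through sulfur, and C2 carries a methyl group.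

The labels say which end meets which alkyne carbon. The cyano-bearing C6 meets the sulfur-bearing C1, and the methylene C3 meets the methyl-bearing C2. Two bonds form in this step: C6-C1 forms, and C3-C2 forms. C1-C2, a triple bond in the alkyne, is a double bond in the product. The carbon-nitrogen double bond drawn in the ylide is a single bond in the product, and the formal charges are gone from the drawing. The cyano group keeps its triple bond as drawn, and the sulfur keeps its methyl group.

C3 is joined to N8, N8 to C6, C6 to C1, C1 to C2 and C2 to C3, so a ring closes. The product `CS[C:1]1=[C:2](C)[CH2:3][N:8](C)[C@@H:6]1C#N` is a five-membered ring of one nitrogen and four carbons. In it, N8 still bears its methyl group and C3 is the ring methylene. C1 and C2 are the two alkene carbons of the ring, with the methylthio group on C1 and the methyl group on C2. C6 now bears one hydrogen and the cyano group, and it is drawn as a stereocentre.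

Energies are electronic, at B3LYP-D3(BJ)/def2-SVP in the gas phase, counted from the complex of the two partners; how far a bond has come means the share made of its change in Wiberg bond order between the path's two ends. The barrier comes to 6.2 kcal/mol, the reaction energy to -66.4 kcal/mol. The saddle point has C6-C1 at 2.56 Å (bond order 0.18) and C3-C2 at 2.33 Å (bond order 0.25). There the two forming bonds have come 21% of their way on the mean; in its class, 123 steps computed alike, the median is 21% and eight of ten lie between 15% and 23%: this step lies inside that span. Of these steps the half with a reaction energy of -67.2 kcal/mol or under has its saddle points at a median of 19%, the other half at 22%: in this class the bonds have come less far at the saddle points of the more downhill steps; this step is of the less downhill half. Its class beside two others computed alike, in the order of their median reaction energies; each gives that median and the median of how far the bonds have come at the saddle points: this step's own class, 123 steps: -67.2 kcal/mol, 21%; 142 steps of the kind a loss of carbon dioxide from a beta-lactone ([2+2] cycloreversion to an alkene): -14.7 kcal/mol, 59%; 210 steps of the kind a Diels-Alder reaction of an azine with an alkene: -7.0 kcal/mol, 42%. In this step's class the bonds have come within 6 points of the class's median in eight of ten or more of the steps: so much to allow for on a next step of the class; less far the more downhill that next step is. At the more reliable ωB97M-V/def2-TZVP the median reaction energy for the Diels-Alder reaction of an azine with an alkene would be about -13 kcal/mol in place of -7.0 kcal/mol.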